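Groups at the reacting atoms first, straight off the drawing of `CS/[CH:9]=[CH:2]/[CH:8]=[CH2:4].O=C(C(F)(F)F)[CH:3]=[CH2:7]>>CS[C@H:9]1[CH:2]=[CH:8][CH2:4][C@H:3](C(=O)C(F)(F)F)[CH2:7]1`. The step drawn here, read from left to right, is a Diels-Alder reaction.

The diene `[CH2:4]=[CH:8]/[CH:2]=[CH:9]/SC` is a chain of four carbons, C9, C2, C8 and C4, with double bonds at C2-C9 and C4-C8 and a single bond at C8-C2. C9 carries a methylthio group, attached through sulfur, and that group stands trans to C8 across the C2-C9 double bond. C2 and C8 are the inner carbons, each with one hydrogen and no substituent. C4 is a bare methylene end.

The other partner, `[CH2:7]=[CH:3]C(=O)C(F)(F)F`, is a vinyl ketone with its double bond at C3-C7. C3 carries a trifluoroacetyl group: the carbonyl carbon is bonded directly to C3, and the trifluoromethyl group sits on that carbonyl carbon. C7 is a bare methylene end.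

Two bonds form, C4-C3 and C9-C7, and each joins a bare end to a substituted end. In the same step C3-C7, C2-C9 and C4-C8 each drop to a single bond, and C8-C2 rises to a double bond. Neither the methylthio group nor the trifluoroacetyl group has a bond that changes. At the saddle point the reacting atoms form a ring of six atoms, and the shape is exo, with the ketone's carbonyl group s-cis to the C3-C7 double bond.

The product has a new six-membered carbocycle, with its one double bond at C8-C2. C9 now bears the methylthio group and C3 the trifluoroacetyl group, both as drawn stereocentres, with the ring methylene C7 between them.

Barriers from the separated molecules, in electronic energy, in the gas phase, on geometries optimised at B3LYP-D3(BJ)/def2-SVP. At B3LYP-D3(BJ)/def2-SVP this step's barrier is 7.4 kcal/mol, at ωB97M-V/def2-TZVP 14.5 kcal/mol: a move by +7.1 kcal/mol. The 3,831 steps of its class computed alike show +6.7 kcal/mol in the median for that change, eight of ten between +4.2 kcal/mol and +8.0 kcal/mol: this step lies inside that span. What to allow for on a next step of this class computed alike: 2.5 kcal/mol around the barrier at B3LYP-D3(BJ)/def2-SVP with the class's median added, as in eight of ten or more of these steps. For this step too the sum came within the allowance: 14.1 kcal/mol, 0.4 kcal/mol from its barrier at ωB97M-V/def2-TZVP.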